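Faced with the two structures, the forecaster pictured a double hydrogen transfer through one cyclic transition state. In this step, partner A is `N[NH:6][NH2:5]`, which bears N5, N6, H6 and H5, and partner B is `CC[CH:4]=[O:8]`, which bears C4 and O8. C4 carries an ethyl group and one hydrogen, and O8 is bound to C4 alone. N6 carries H6 and an amino group, and N5 carries H5 and one further hydrogen. Two bonds form, C4-H6 and O8-H5, and two break, N6-H6 and N5-H5. N6-N5 rises to a double bond and C4-O8 drops to a single bond. The reacting atoms C4, H6, N6, N5, H5 and O8 form a ring of six atoms, and the step leaves `CCCO` and `[H]/N=N/N` as products.

The forecaster reasoned that H6 would travel toward C4 with hydride character and that H5 would travel toward O8 with proton character. It thought that these two polar transfers would reinforce each other. It expected the ethyl group on C4 to raise the barrier a little, and it expected the amino group on N6 to ease the transfer of H6. The forecaster reasoned that the new carbon-hydrogen and oxygen-hydrogen bonds and the nitrogen-nitrogen double bond should more than repay the two nitrogen-hydrogen bonds and the carbon-oxygen pi bond. It expected that gain to pull the transition state toward the reactant side. The forecaster argued that bending both hydrogens into the cycle and breaking two bonds at once would still exact a price. It expected a barrier typical for the reduction of a carbonyl group by this kind of donor. The forecaster pictured H5 midway between N5 and O8 at the saddle point. The forecaster concluded that the transition state should be central.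

What follows is electronic energy at ωB97M-V/def2-TZVP on geometries from B3LYP-D3(BJ)/def2-SVP in the gas phase wherever nothing else is named, with each barrier counted from the separated molecules. The step carries a -6.9 kcal/mol reaction energy in electronic energy between the separate, relaxed molecules of the two sides at ωB97M-V/def2-TZVP//B3LYP-D3(BJ)/def2-SVP in the gas phase. The energy of the saddle point divides into what each partner pays to take on its shape there and what the two regain from each other. The 43.4 kcal/mol of electronic energy to distort partner A, the 17.1 kcal/mol of electronic energy to distort partner B and the electronic interaction energy of -40.9 kcal/mol between them add up to the barrier of 19.6 kcal/mol in electronic energy above the separated molecules at B3LYP-D3(BJ)/def2-SVP in the gas phase. The calculation assigns the step a barrier in electronic energy above the separated molecules at ωB97M-V/def2-TZVP//B3LYP-D3(BJ)/def2-SVP in the gas phase that comes to 32.8 kcal/mol. The blind forecast of 27.0 kcal/mol for the barrier in electronic energy above the separated molecules at ωB97M-V/def2-TZVP//B3LYP-D3(BJ)/def2-SVP in the gas phase lies 5.8 kcal/mol under the calculated value.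

Now the geometry of the saddle point, which has a single imaginary frequency of 1053i cm-1, and the path runs in one stage. Around H5, the path has N5-H5 measuring 1.02 Å at the reactant end of the path and N5-H5 measuring 1.10 Å at the transition state. The forecast of 1.25 Å for N5-H5 is 0.15 Å longer than the calculated value. On the oxygen side, the optimised structures have O8-H5 measuring 0.99 Å at the product end of the path and O8-H5 measuring 1.52 Å at the transition state. The forecast of 1.25 Å for O8-H5 is 0.27 Å shorter than the calculated value. The transfer of H6 shows N6-H6 measuring 1.39 Å and C4-H6 measuring 1.31 Å. In the motion across the saddle point, of the stretching of the four forming and breaking bonds in the imaginary mode, N6-H6 makes up 47%, and of the stretching of the four forming and breaking bonds in the imaginary mode, C4-H6 makes up 39%.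

The electronic side of the step comes next. By bond order is meant the Wiberg bond order in the IAO basis, by charge the IAO charge, at B3LYP-D3(BJ)/def2-SVP. Partner A places the HOMO of partner A at -6.3 eV at B3LYP-D3(BJ)/def2-SVP and the LUMO of partner A at 1.2 eV at B3LYP-D3(BJ)/def2-SVP. Partner B places the HOMO of partner B at -7.0 eV at B3LYP-D3(BJ)/def2-SVP and the LUMO of partner B at -0.7 eV at B3LYP-D3(BJ)/def2-SVP. Between the frontier orbitals of the two partners, the gap from the HOMO of partner B to the LUMO of partner A at B3LYP-D3(BJ)/def2-SVP, 8.2 eV, is larger than the gap from the HOMO of partner A to the LUMO of partner B at B3LYP-D3(BJ)/def2-SVP, 5.6 eV. Charge moves between the partners: partner A has given up 0.37 e of charge at the transition state, and partner B has taken up 0.37 e of charge at the transition state. The two bonds between heavy atoms in the ring have a bond order of 1.26 for N6-N5 at the transition state and a bond order of 1.36 for C4-O8. For the hydrogen passing from N6 to C4, N6-H6 has made 55% of its change in bond order, and C4-H6 has made 53% of its change in bond order. For the hydrogen passing from N5 to O8, N5-H5 has made 27% of its change in bond order, and O8-H5 has made 26% of its change in bond order. Across the ring, the four forming and breaking bonds have made 40% of their change in bond order on average, and the step has a synchronicity of 0.77 at the transition state. The blind forecast that the transition state would be central does not hold: the saddle point is early.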